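To the forecaster, the step looked like the addition of a carbon-hydrogen bond across the triple bond of a cyano group within one molecule. The structures themselves can be read before that reasoning is retold. The reactant is `C1=C[CH2:5]C([C:3]#[N:9])C1`, a cyclopentene whose saturated ring carbon opposite the double bond carries the cyano group. C5 is a ring carbon that stands between that carbon and the double bond, and it bears H5. The product is `C1=C[C@H:5]2[C@@H](C1)/[C:3]2=[N:9]/[H]`. Between the two drawings four things change. C3-C5 forms. N9-H5 forms. C5-H5 breaks. The triple bond N9-C3 of the reactant is drawn as a double bond in the product. C3 and C5 are both bonded to the carbon that carries the cyano group, so the new bond closes a three-membered ring that shares an edge with the five-membered one. The four reacting atoms C5, H5, N9 and C3 make up a ring of four atoms at the transition state.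

The forecaster reasoned that a four-atom arrangement of this kind would be hard to reach. It thought that H5 would have to bridge C5 and N9 while C3 bends toward C5. The forecaster judged the triple bond of the cyano group to be strong, and it judged nitrogen to be a poor acceptor for the hydrogen. The forecaster argued that the allylic position of C5 would help little, since it pictured C5 as engaged in a new sigma bond and as neither a radical nor a cation. A barrier above the usual pericyclic values was therefore expected.

The forecaster thought that the fused three-membered ring with its exocyclic double bond would destabilise the product. The step should then cost energy, and the transition state was expected to look like the product. A late transition state was the guess that the forecaster inferred from this. The forecaster expected the carbon-carbon contact to have closed in from its separation in the reactant, and it expected the carbon-hydrogen bond to be stretched appreciably, with the hydrogen shared between C5 and N9.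

Bond orders (Wiberg, IAO basis) and IAO charges are ours, at B3LYP-D3(BJ)/def2-SVP on the geometries of the data set of Grambow, Pattanaik and Green, as is any energy named at that level. The saddle point and the energies at B97-D3/def2-mSVP are that set's own: enthalpies in the gas phase, each side as the set optimised it. The set checked that the motion of the imaginary mode fits the bonds that change, and it reports no path followed down from the saddle point.

The geometry of the four-atom ring comes next. The calculation gives 1.95 Å for C3-C5 and 1.28 Å for N9-H5 and 1.83 Å for C5-H5 at the transition state. For reference, the bond that breaks shows a C5-H5 distance of 1.10 Å in the reactant. The two bonds that form show a C3-C5 distance of 1.49 Å in the product and an N9-H5 distance of 1.03 Å.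

The bond orders describe the same picture in another measure. The calculation gives a bond order of 0.18 for C5-H5 at the transition state, a bond order of 0.28 for C3-C5 and a bond order of 0.37 for N9-H5. The cyano group's own bond has a bond order of 2.20 for N9-C3. As shares of the whole change: C5-H5 has made 81% of its change in bond order, and C3-C5 has made 29% of its change in bond order. For the bond to nitrogen, N9-H5 has made 41% of its change in bond order. On the bond that breaks and the carbon-carbon bond: at the transition state, C3-C5 is less advanced than C5-H5. On the two bonds to hydrogen: at the transition state, C5-H5 is further along than N9-H5. Over all three, on average the three forming and breaking bonds stand at 50% of their change in bond order at the transition state. The calculation also gives a synchronicity of 0.69 at the transition state.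

The charges show how the hydrogen sits between its two partners. In the reactant the calculation finds 0.14 e on H5 in the reactant and -0.24 e on C5. At the saddle point it finds 0.36 e on H5 at the transition state and -0.38 e on C5. The two atoms of the cyano group carry -0.36 e on N9 and 0.26 e on C3.

The energies follow. The calculation gives a barrier of 97.6 kcal/mol above the reactant. The two sides are separated by a 34.1 kcal/mol reaction energy. For the back reaction the calculation gives a 63.6 kcal/mol reverse barrier above the product.

The verdicts can now be taken item by item. On the height of the barrier: the blind forecast of 80.0 kcal/mol for the barrier lies 17.6 kcal/mol under the calculated value. On the position of the saddle point: the blind forecast that the transition state would be late does not hold: the saddle point is central. On the carbon-carbon distance: the blind forecast of 2.05 Å for C3-C5 at the transition state is 0.10 Å longer than the calculated value and counts as a hit. On the carbon-hydrogen distance: the forecast of 1.48 Å for C5-H5 is 0.35 Å shorter than the calculated value.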